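`[H]/N=[C:2](\[O:4][C:1](=C)C)[NH2:7]`

Notes for later, groups on the reacting atoms as drawn: C2 carries an imine nitrogen, the amino nitrogen N7 and the oxygen O4, and O4 is joined to C1, which carries a methyl group and a double bond to a methylene end: `[H]/N=[C:2](\[O:4][C:1](=C)C)[NH2:7]>>C=[C:1](C)[NH2:7].N=[C:2]=[O:4]`. The bonds that change in this step: a carbon-nitrogen bond forms, a carbon-nitrogen bond breaks, a carbon-oxygen bond breaks and a carbon-oxygen single bond becomes a double bond; the members of its class, steps that start from one molecule, drawn from two public data sets and recomputed here, share this pattern. In the steps of one class the same bonds change and the same ones share an atom; the members have at most 10 non-hydrogen atoms.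

The reactant is an isourea with an isopropenyl group on its oxygen, and this one molecule splits into two. No atom in the drawing has a formal charge, on either side of the arrow. N7 has two hydrogens and no bond to C1 in the reactant; three bonds separate these two atoms along the chain through C2 and O4. In this step C1-N7 forms, C1-O4 breaks and C2-N7 breaks, and C2-O4 rises to a double bond. At the saddle point C1, O4, C2 and N7 form a ring of four atoms. What comes out is new on both sides: C1 now bears the amino group in place of the oxygen, which gives an enamine, and C2 now bears two double bonds, one to each of its remaining neighbours, which gives isocyanic acid.

Counted from the minimum at the reactant end of the path: electronic energies, gas phase, geometries from B3LYP-D3(BJ)/def2-SVP throughout. At B3LYP/def2-SVP this step's barrier is 57.8 kcal/mol, at B3LYP-D3(BJ)/def2-SVP 57.3 kcal/mol: a move by -0.5 kcal/mol. Eight of ten of the 128 steps of its class computed alike show a move between -2.0 kcal/mol and -0.4 kcal/mol, with a median of -0.9 kcal/mol: this step lies inside that span. Here the allowance outweighs the class's median move, -0.9 kcal/mol; what carries over to a next step computed alike is the barrier at B3LYP/def2-SVP plus the class's median, with an allowance of 1.1 kcal/mol, as an estimate of the barrier at B3LYP-D3(BJ)/def2-SVP: the sum lay that near in eight of ten or more of the steps counted. If nothing is added, this step's barrier at B3LYP/def2-SVP is 0.5 kcal/mol off the one at B3LYP-D3(BJ)/def2-SVP; with the median added the sum reads 56.9 kcal/mol and misses by 0.4 kcal/mol: within the allowance. This step is one of the 128 steps counted.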